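Reading `[H]/N=[CH:1]\[CH:2]=C.O[OH:3]>>[H]/N=[CH:1]\[O:3]O.C=[CH2:2]` at the reacting atoms, an imine group sits on C1, and a double bond to a methylene end sits on C2. The steps classed with this one are steps that start from two molecules, taken from a public data set and computed anew; they share one pattern of bonds with it: a carbon-hydrogen bond forms, a carbon-oxygen bond forms, a carbon-carbon bond breaks and a hydrogen-oxygen bond breaks. The sorting looks at the changing bonds and at which of them share an atom, at nothing beyond in the molecules; the members hold up to 10 non-hydrogen atoms. The first molecule is an open chain of four non-hydrogen atoms: the imine nitrogen, C1, C2 and the methylene carbon, with a double bond at each end of the chain and the single bond C1-C2 in the middle. The nitrogen, C1 and C2 each carry one hydrogen. Its partner is hydrogen peroxide, two oxygens joined by a single bond with a hydrogen on each; O3 is one of these oxygens, and H3 is the hydrogen on it. Two bonds break: C1-C2, which cuts the chain into a one-carbon unit and a two-carbon unit, and O3-H3. Two bonds form: C1-O3 and C2-H3. At the saddle point, C1, C2, H3 and O3 form a ring of four atoms. In the products, C1 bears O3 and its hydroxyl group in place of C2, and C2 bears the former H3 in place of C1, as one end of ethylene. Electronic energies in the gas phase, barriers from the separated molecules; both levels on geometries from B3LYP-D3(BJ)/def2-SVP. 78.3 kcal/mol at M06-2X/def2-TZVP, 77.8 kcal/mol at ωB97M-V/def2-TZVP: this step's barrier moves by -0.5 kcal/mol between the two. For that change the class's median is -0.3 kcal/mol over 69 steps computed alike; eight of ten lie between -1.3 kcal/mol and +0.2 kcal/mol; this step lies inside that span. In the median the class hardly moves, by -0.3 kcal/mol: what matters is the allowance; the barrier at ωB97M-V/def2-TZVP of a next step computed alike is estimated by its barrier at M06-2X/def2-TZVP with the class's median added, give or take 1.0 kcal/mol: it held in eight of ten or more of these steps. On this step itself the barrier at M06-2X/def2-TZVP lies 0.5 kcal/mol from the one at ωB97M-V/def2-TZVP; the median added brings it to 78.0 kcal/mol, 0.2 kcal/mol away: within the allowance. This step belongs to the 69 steps counted.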